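In the step `C/[N:7]=[N+:1](\C)[N-:9]C(=O)C(F)(F)F.C1CC1[CH:8]=[CH2:6]>>C[N:7]1[N:1](C)[N:9](C(=O)C(F)(F)F)[C@@H:8](C2CC2)[CH2:6]1`, which bonds change between which labelled atoms, and where does this step stand within its class?

The bonds to be made are N7-C6 and N9-C8. The step drawn here, read from left to right, is a 1,3-dipolar cycloaddition of an azimine to an alkene. No bond is broken outright in the drawing: N7-N1 drops to a single bond, and C6-C8 drops to a single bond.

The left side holds two molecules. The azimine `C/[N:7]=[N+:1](\C)[N-:9]C(=O)C(F)(F)F` is an open chain of three nitrogens, running N7, N1, N9. N7 carries a methyl group and is double-bonded to N1. N1 carries a methyl group of its own and the formal positive charge. N9 carries the formal negative charge and a trifluoroacetyl group, whose carbonyl carbon bears a trifluoromethyl group. The alkene `[CH2:6]=[CH:8]C1CC1` has two carbons at its double bond: C6, a methylene end with two hydrogens, and C8, which carries one hydrogen and a cyclopropyl group.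

The right side holds one molecule, `C[N:7]1[CH2:6][C@H:8](C2CC2)[N:9](C(=O)C(F)(F)F)[N:1]1C`, a neutral, saturated five-membered ring of three nitrogens and two carbons. The methylene carbon C6 is attached to the methyl-bearing N7, and the cyclopropyl-bearing C8 is attached to N9, which bears the trifluoroacetyl group. The formal charges of the azimine are gone on this side. C8 is a stereocentre in the ring, drawn with one defined configuration.

Both levels are run on one set of geometries, from B3LYP-D3(BJ)/def2-SVP; electronic energies in the gas phase are used throughout; each reaction energy is taken between the separate, relaxed molecules of the two sides. This step's reaction energy is -47.2 kcal/mol at B3LYP-D3(BJ)/def2-SVP and -35.8 kcal/mol at B3LYP-D3(BJ)/def2-TZVP: the reaction energy shifts by +11.4 kcal/mol. Over 232 counted steps of this class, the median shift is +10.0 kcal/mol and eight of ten fall between +8.5 kcal/mol and +11.5 kcal/mol; this step, one of those counted, lies inside that span. For a further step of this class, the reaction energy at B3LYP-D3(BJ)/def2-TZVP is estimated as the one at B3LYP-D3(BJ)/def2-SVP plus 10.0 kcal/mol, allowing 1.5 kcal/mol, that span's farthest reach from its median; the margin is on the shift between the two levels alone, not on how accurate either level is. Worked on this step, -47.2 kcal/mol plus 10.0 kcal/mol makes -37.2 kcal/mol, where B3LYP-D3(BJ)/def2-TZVP gives -35.8 kcal/mol; the difference, 1.4 kcal/mol, is inside the margin. On the same geometries the more reliable ωB97M-V/def2-TZVP gives this step a reaction energy of -47.6 kcal/mol.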